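`CC(C)(C)[N:7]=[N+:2]=[N-:8].COC[CH:3]=[CH2:1]>>COC[C@H:3]1[N:7](C(C)(C)C)[N:2]=[N:8][CH2:1]1`

`O=[N+]([O-])c1ccc([N:7]=[N+:2]=[N-:8])cc1.COC[CH:3]=[CH2:1]>>COC[C@@H:3]1[N:7](c2ccc([N+](=O)[O-])cc2)[N:2]=[N:8][CH2:1]1`

As drawn, from left to right, either reaction is a 1,3-dipolar cycloaddition of an azide to an alkene.

The single change between the two structures is the group on N7: the tert-butyl member carries a tert-butyl group there, and the 4-nitrophenyl member carries a 4-nitrophenyl group. In the tert-butyl member, the azide is tert-butyl azide, with N7 bound to a carbon that also bears three methyl groups. In the 4-nitrophenyl member, N7 is bound to a carbon of a benzene ring, and the nitro group stands on the ring carbon opposite that position. The rest of the azide is common to both: a chain of three nitrogens, N7, N2 and N8, with a formal positive charge on the central N2 and a formal negative charge on the terminal N8. The alkene partner is also common to both. It is allyl methyl ether, in which C3 bears the methoxymethyl group and C1 is the terminal methylene carbon.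

In both reactions, two bonds form, N7-C3 and N8-C1, and no bond breaks. C3-C1 drops to a single bond, and N7-N2 drops to a single bond. The changed group therefore sits directly on an atom that gains a bond. Each product is a triazoline, a ring of five atoms in the sequence N7, N2, N8, C1, C3. It has a double bond between N2 and N8, the varied group on N7 and the methoxymethyl group on C3.

Either member's barrier starts from the separated molecules; at 1.0 kcal/mol or less a gap counts as too close to call; electronic energy and the level B3LYP-D3(BJ)/def2-SVP hold for every barrier here; each structure is the one optimised in the gas phase, and the solvent model is laid on it by a single point.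

For the tert-butyl member the barrier in the gas phase is 12.3 kcal/mol, for the 4-nitrophenyl member it is 9.5 kcal/mol: the two lie 2.8 kcal/mol apart, and the 4-nitrophenyl member has the lower barrier.

In a conductor-like polarizable continuum model of acetonitrile one finds a barrier of 14.3 kcal/mol for the tert-butyl member and of 11.1 kcal/mol for the 4-nitrophenyl member: the two lie 3.2 kcal/mol apart, and the 4-nitrophenyl member has the lower barrier.

Between the gas phase and the conductor-like model of acetonitrile the two barriers move by +2.0 kcal/mol (the tert-butyl member) and +1.6 kcal/mol (the 4-nitrophenyl member): the gap (the 4-nitrophenyl member's barrier less the tert-butyl member's) goes from -2.8 kcal/mol to -3.2 kcal/mol and so moves by 0.4 kcal/mol.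

With 490 pairs of 505 reactions of this class counted, the same change of medium moves a barrier by 1.4 kcal/mol in the median and a pair's gap by 0.5 kcal/mol, sizes without sign; eight of ten gaps move by 1.1 kcal/mol or less; 278 of the pairs have a gap that is called in the gas phase: in the conductor-like model of acetonitrile the order is kept in 228 of these, turned round in none and too close to call in 50; this pair is among those counted.

When a further pair of the class is taken up, take the gap in the gas phase as the estimate of the gap in the conductor-like model of acetonitrile, usually to within 1.1 kcal/mol; a single barrier is another matter: its median move, 1.4 kcal/mol, is at least twice the gap's, 0.5 kcal/mol; the 1.1 kcal/mol comes from the spread of the gaps' moves and holds nothing of the error of the continuum model.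

This pair's own move of the gap, 0.4 kcal/mol, lies within the 1.1 kcal/mol of eight in ten; the pair's order holds: the 4-nitrophenyl member has the lower barrier in the gas phase and in the conductor-like model of acetonitrile.

How often such an estimate holds was counted on some computed cases of the class; for further cases it may hold less often.

The gas-phase barriers are better taken from ωB97M-V/def2-TZVP, which on the same geometries gives 19.5 kcal/mol for the tert-butyl member and 16.1 kcal/mol for the 4-nitrophenyl member.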